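Which bonds have to be made and broken, named by their atom labels, in `C[C@@:6]12C[C@@H](C(=O)C(F)(F)F)[C@@H:2]([N:3]=[N:4]1)[N:9]=[N:1]2>>C[C:6]1=[N:4][N:3]=[CH:2][C@H](C(=O)C(F)(F)F)C1.[N:9]#[N:1]`?

The step drawn here, read from left to right, is a retro-Diels-Alder loss of dinitrogen from the bridged adduct of an azine and an alkene or allene.

C6-N1 and N9-C2 are the two bonds that break. Neither is replaced by a bond between atoms that stood apart: every bond on the product side joins atoms that are already bonded on the reactant side.

What is the molecule on the left? The reactant `C[C@:6]12C[C@@H](C(=O)C(F)(F)F)[C@H:2]([N:9]=[N:1]1)[N:3]=[N:4]2` is a single bicyclic molecule with C6 and C2 as its bridgeheads. Three bridges of two atoms each join them. N1 and N9 make up one bridge, with a double bond between them. N3 and N4 make up another, also with a double bond between them. A methylene carbon and a methine carbon make up the remaining bridge.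

What stands on the right? There are two molecules. One is dinitrogen, `[N:9]#[N:1]`, which holds N1 and N9, and N1-N9 rises to a triple bond. The other is `C[C:6]1=[N:4][N:3]=[CH:2][C@H](C(=O)C(F)(F)F)C1`, a single ring of six atoms. In this ring, C6-N4 rises to a double bond, C2-N3 rises to a double bond, and N3-N4 drops to a single bond.

What sits at the reacting atoms? C6 carries a methyl group and C2 carries a hydrogen atom. The trifluoroacetyl group stands on the ring carbon bonded to C2. C6 and C2 are both stereocentres in the reactant, and neither carries a stereo mark in the product.

In this class one molecule becomes two; the geometries, the harmonic frequencies and the energies all come from one level, B3LYP-D3(BJ)/def2-SVP in the gas phase; both reaction energies are taken between the separate, relaxed molecules of the two sides, the reactant side's energy being taken off the product side's; each species counts as an ideal gas at 1 atm, 298.15 K. A correction of -15.1 kcal/mol leads from this step's reaction energy of -34.0 kcal/mol in electronic energy to -49.1 kcal/mol in free energy. -12.8 kcal/mol is the entropy term by itself: splitting one molecule into two trades vibration for translation and rotation; zero-point energy and thermal enthalpy make up the other -2.3 kcal/mol of the correction. Taking every class together, over 8,144 computed steps in which one molecule becomes two, none larger than 24 non-hydrogen atoms, the middle one of the corrections is -15.1 kcal/mol; four in five stay between -17.1 kcal/mol and -13.3 kcal/mol; for a step whose class is not counted, that gives: electronic reaction energy less 15.1 kcal/mol, margin 2.0 kcal/mol. The margin is too narrow for some kinds of splitting, though, which take off about 18 kcal/mol. Among 538 counted steps of this class the median correction is -15.3 kcal/mol; -15.8 kcal/mol to -14.9 kcal/mol holds four in five; the step told here stands inside that range. For a further step of the class: take 15.3 kcal/mol off its electronic reaction energy to obtain the one in free energy; margin 0.5 kcal/mol, that range's farthest reach from its median; the margins told here describe the correction's spread, not the reaction energy's accuracy. For this step the coarser estimate, -49.1 kcal/mol, meets the computed value to the tenth. The class's rule, worked likewise: -34.0 kcal/mol less 15.3 kcal/mol gives -49.3 kcal/mol, 0.2 kcal/mol from the computed -49.1 kcal/mol, inside the class's margin of 0.5 kcal/mol; the nearer estimate is the coarser one.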